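If all I have are the structures of this step, how close can I get to its barrier and to the look of its transition state?

Let us begin with what the forecaster could see, and what not. It could see the drawing of the step, the bonds that change and what was asked, and it could see no number of the calculation. The drawing is this: `C/[N:4]=[C:9](\c1ccc(Cl)cc1)[O:3][C:2](C)=O>>C[N:4]([C:9](c1ccc(Cl)cc1)=[O:3])[C:2](C)=O`. As drawn, from left to right, this step is a Mumm rearrangement.

Read the left side atom by atom. C2 is the acetyl carbon and is bonded to O3. O3 is bonded to C9, which carries the para-chlorophenyl ring and is double-bonded to N4. N4 bears a methyl group. On the right side C2 sits on N4, and C9 is a carbonyl carbon. So N4-C2 forms and O3-C2 breaks, while C9-O3 rises to a double bond and C9-N4 drops to a single bond.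

From these structures the forecaster pictured C2 passing from O3 to N4 in one concerted cyclic shift. It expected the acetyl carbonyl to make C2 electrophilic. The forecaster judged that the aryl ring and its chlorine should neither raise nor lower the barrier much. The forecaster reasoned that poor alignment of the nitrogen lone pair with the acyl carbon should keep the barrier up, and that the strongly exothermic overall change should take a little off it.

The same reasoning went on to the geometry. It expected the exothermic change to pull the transition state somewhat toward the reactant. The forecaster argued that the nitrogen-carbon bond would have to be built substantially before the oxygen-carbon bond let go. It concluded that the two partial bonds should be comparable in length, with the breaking bond a bit shorter than the forming one. The forecaster concluded that the transition state would be central.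

Now we can turn to the calculation. What follows is electronic energy at ωB97M-V/def2-TZVP on geometries from B3LYP-D3(BJ)/def2-SVP in the gas phase wherever nothing else is named, with each barrier counted from the reactant at its lowest located minimum. The energy balance of the step comes out as a -16.0 kcal/mol reaction energy in electronic energy between the separate, relaxed molecules of the two sides at ωB97M-V/def2-TZVP//B3LYP-D3(BJ)/def2-SVP in the gas phase. For the climb, the calculation gives a 19.8 kcal/mol barrier in electronic energy above the reactant at its lowest located minimum at ωB97M-V/def2-TZVP//B3LYP-D3(BJ)/def2-SVP in the gas phase. The blind forecast of 28.0 kcal/mol for the barrier in electronic energy above the reactant at its lowest located minimum at ωB97M-V/def2-TZVP//B3LYP-D3(BJ)/def2-SVP in the gas phase was 8.2 kcal/mol too high.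

Next, look at the saddle point itself, which carries a single imaginary frequency of 356i cm-1. N4-C2 makes up 46% of the stretching of the two forming and breaking bonds in the imaginary mode, and O3-C2 makes up 54% of the stretching of the two forming and breaking bonds in the imaginary mode.

Take the nitrogen side of the migrating carbon. The path ends with N4-C2 measuring 1.41 Å at the product end of the path, and the optimised saddle point has N4-C2 measuring 1.91 Å at the transition state. The forecast of 1.95 Å for N4-C2 was 0.04 Å too long, which counts as a hit.

On the oxygen side the path opens with O3-C2 measuring 1.39 Å at the reactant end of the path, and the saddle point has O3-C2 measuring 1.74 Å at the transition state. The forecast of 1.85 Å for O3-C2 was 0.11 Å too long, which counts as a hit.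

That leaves the electrons, and here two definitions are needed. By bond order is meant the Wiberg bond order in the IAO basis, by charge the IAO charge, at B3LYP-D3(BJ)/def2-SVP. The path begins with a charge of -0.33 e on O3 at the reactant end of the path and arrives at a charge of -0.44 e on O3 at the transition state. The nitrogen begins with a charge of -0.32 e on N4 at the reactant end of the path and arrives at a charge of -0.28 e on N4 at the transition state.

At the saddle point the migrating carbon has N4-C2 with a bond order of 0.42 and O3-C2 with a bond order of 0.50. Within the chain that stays bonded, the same point has C9-O3 with a bond order of 1.26 and C9-N4 with a bond order of 1.54. N4-C2 has made 38% of its change in bond order, and O3-C2 has made 49% of its change in bond order. The two forming and breaking bonds have made 44% of their change in bond order on average. The blind forecast that the transition state would be central holds: this is a central transition state.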